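What a forecaster has here is the drawing and the list of bonds that change, with every number from the calculation kept out of sight. The drawing is `C1OC[CH:8]1[CH2:7][CH2:2][OH:6]>>C1OC[C:8]1=[CH2:7].[H][H].[O:6]=[CH2:2]`.

The reactant `[OH:6][CH2:2][CH2:7][CH:8]1COC1` is a four-membered ring holding one oxygen. Ring carbon C8 carries H8 and a two-carbon chain, C7 then C2, and that chain ends in the hydroxyl group O6-H6. The products are the ring with an exocyclic double bond `[CH2:7]=[C:8]1COC1`, hydrogen `[H][H]` and formaldehyde `[CH2:2]=[O:6]`. Three bonds break: C8-H8, C2-C7 and O6-H6. One bond forms, H6-H8, as the two hydrogens leave as a molecule. C7-C8 rises to a double bond, and O6-C2 rises to a double bond. The reacting atoms are H8, C8, C7, C2, O6 and H6, and they form a ring of six atoms at the transition state.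

The forecaster reasoned that the hydroxyl hydrogen would be bound tightly to oxygen. It reasoned that H8 would have no conjugating group to help it leave. The forecaster thought that C2-C7 would be an ordinary single bond. It reasoned that the two bonds gaining double-bond character would partly offset the three that break. The forecaster concluded that nothing on the reacting atoms would lower the cost, and it put a figure on the barrier from there.

The forecaster expected C2-C7 to be stretched toward cleavage at the transition state, and it expected C8-H8 to be stretched as well, with H6 close to H8. The forecaster judged that bond breaking and bond making would be balanced, and that the transition state should therefore sit in the central region.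

Now to the energies. Barriers are counted from the minimum at the reactant end of the path; unless something else is named they are given in electronic energy, in the gas phase, at B3LYP-D3(BJ)/def2-SVP. For this step the calculation gives a barrier of 85.0 kcal/mol in electronic energy above the minimum at the reactant end of the path at B3LYP-D3(BJ)/def2-SVP in the gas phase. The blind forecast of 78.0 kcal/mol for the barrier in electronic energy above the minimum at the reactant end of the path at B3LYP-D3(BJ)/def2-SVP in the gas phase was 7.0 kcal/mol too low. Across the whole step the computed result is a reaction energy in electronic energy between the minima at the two ends of the path at B3LYP-D3(BJ)/def2-SVP in the gas phase that comes to 50.1 kcal/mol. As for the course of the reaction, the path runs in one stage.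

Next come the bonds themselves, starting with the carbon-carbon bond in the chain. The optimised structures show a C2-C7 distance of 1.52 Å at the reactant end of the path and a C2-C7 distance of 2.21 Å at the transition state. The forecast of 2.20 Å for C2-C7 was 0.01 Å too short, which counts as a hit.

The ring hydrogen is the next one to look at, with a C8-H8 distance of 1.10 Å at the reactant end of the path and a C8-H8 distance of 1.62 Å at the transition state. The forecast of 1.45 Å for C8-H8 was 0.17 Å too short.

The hydroxyl hydrogen comes with an O6-H6 distance of 0.96 Å at the reactant end of the path and an O6-H6 distance of 1.41 Å at the transition state. For the new bond between the two hydrogens, the path has an H6-H8 distance of 0.88 Å and an H6-H8 distance of 0.76 Å at the product end of the path.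

Charges tell what the two hydrogens carry on the way. Here by bond order is meant the Wiberg bond order in the IAO basis, by charge the IAO charge. The ring hydrogen has H8 with a charge of 0.14 e at the reactant end of the path, then H8 with a charge of -0.05 e at the transition state. The hydroxyl hydrogen has H6 with a charge of 0.34 e at the reactant end of the path, then H6 with a charge of 0.14 e at the transition state. The oxygen they leave behind has O6 with a charge of -0.54 e at the reactant end of the path, then O6 with a charge of -0.40 e at the transition state.

How far has each bond come? At the saddle point the two bonds on their way to double bonds stand as C7-C8 with a bond order of 1.53 and O6-C2 with a bond order of 1.56. The bond between the hydrogens stands as H6-H8 with a bond order of 0.59. Among the breaking bonds, the bond order of C2-C7 at the transition state, 0.37, is larger than that of C8-H8, 0.26, and the bond order of C2-C7 at the transition state, 0.37, is larger than that of O6-H6, 0.28.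

Put as progress, C8-H8 has made 72% of its change in bond order at the transition state, and O6-H6 has made 68% of its change in bond order. For the remaining pair, C2-C7 has made 64% of its change in bond order, and H6-H8 has made 61% of its change in bond order. C2-C7 and H6-H8 are about equally far along at the transition state. On average the four forming and breaking bonds stand at 66% of their change in bond order at the transition state. Concerning the overall look of this transition state, the blind forecast that the transition state would be central does not hold: the saddle point is late. B3LYP-D3(BJ)/def2-SVP puts this step's barrier too low: on the same geometries ωB97M-V/def2-TZVP gives 94.2 kcal/mol.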